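Question: in `COC(=O)Oc1ccc[n:7]c1.C[C:1]1(C(F)(F)F)[O:6][O:5]1>>COC(=O)Oc1ccc[n+:7]([O-:6])c1.C[C:1](C(F)(F)F)=[O:5]`, how high is the barrier, which bonds have moved at the saddle point, and what does that point look like?

The forecaster pictured the dioxirane ring handing one oxygen to the pyridine nitrogen and releasing the trifluoromethyl ketone. The step drawn here, read from left to right, is an oxidation of a pyridine at nitrogen to its N-oxide by a dioxirane. Partner A is `COC(=O)Oc1ccc[n:7]c1`, which bears N7, and partner B is `C[C:1]1(C(F)(F)F)[O:6][O:5]1`, which bears C1, O5 and O6. Partner B is a three-membered ring of one carbon and two oxygen atoms, and that carbon carries a methyl group and a trifluoromethyl group. N7 is the ring nitrogen of partner A, and the carbonate group stands on the ring carbon meta to it. As drawn, N7-O6 forms, O6-O5 breaks, O6-C1 breaks and O5-C1 rises to a double bond.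

The forecaster reasoned that the nitrogen lone pair would attack O6 along the axis of the weak oxygen-oxygen bond, much as in a substitution at oxygen with O5 as the leaving group. It reasoned that O6-C1 would stretch only slightly, since the carbonyl should form between C1 and O5 only once the ring had opened. The forecaster argued that the trifluoromethyl group on C1 would pull density from the oxygens and make the dioxirane a powerful oxidant. It expected a pyridine to be a weaker nucleophile than a tertiary amine. The forecaster assumed that the carbonate group would withdraw density from N7 and should raise the barrier somewhat. The forecaster thought that this effect would stay limited, because it should reach the nitrogen by induction alone. The forecaster judged that the new carbonyl bond would make the step strongly exothermic, and that the transition state should therefore sit early. The forecaster inferred from all this a barrier height, a distance for N7-O6, a distance for O6-C1 and an early transition state.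

Now the calculation. The path runs in one stage, through a saddle point with a single imaginary frequency of 371i cm-1. N7-O6 makes up 51% of the stretching of the three forming and breaking bonds in the imaginary mode, and O6-O5 makes up 39% of the stretching of the three forming and breaking bonds in the imaginary mode. The remaining bond of the set comes next: O6-C1 makes up 10% of the stretching of the three forming and breaking bonds in the imaginary mode.

What does the step cost? Energies are given in electronic energy at ωB97X-D/def2-SVP//B3LYP-D3(BJ)/def2-SVP in the gas phase and a barrier is counted from the separated molecules, unless something else is named. For the overall step the calculation arrives at a reaction energy that comes to -30.8 kcal/mol in electronic energy between the separate, relaxed molecules of the two sides at ωB97X-D/def2-SVP//B3LYP-D3(BJ)/def2-SVP in the gas phase. The climb to the saddle point is a barrier that comes to 10.5 kcal/mol in electronic energy above the separated molecules at ωB97X-D/def2-SVP//B3LYP-D3(BJ)/def2-SVP in the gas phase. The blind forecast of 13.0 kcal/mol for the barrier in electronic energy above the separated molecules at ωB97X-D/def2-SVP//B3LYP-D3(BJ)/def2-SVP in the gas phase proved 2.5 kcal/mol too high.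

Which way do the electrons go? The relevant frontier levels are the HOMO of partner A at -7.0 eV at B3LYP-D3(BJ)/def2-SVP and the LUMO of partner B at -1.4 eV at B3LYP-D3(BJ)/def2-SVP. The gap from the HOMO of partner A to the LUMO of partner B at B3LYP-D3(BJ)/def2-SVP, 5.7 eV, is smaller than the gap from the HOMO of partner B to the LUMO of partner A at B3LYP-D3(BJ)/def2-SVP, 7.2 eV. By bond order is meant the Wiberg bond order in the IAO basis, by charge the IAO charge, at B3LYP-D3(BJ)/def2-SVP. Partner A has given up 0.49 e of charge at the transition state. Partner A's nitrogen compares as N7 with a charge of -0.26 e at the reactant end of the path and then N7 with a charge of -0.01 e at the transition state. On the oxygen that stays with the ketone, the pair is O5 with a charge of -0.23 e at the reactant end of the path and O5 with a charge of -0.47 e at the transition state.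

The geometry comes next, starting with the new bond to nitrogen. The optimised structure has N7-O6 measuring 1.80 Å, on the way to N7-O6 measuring 1.27 Å at the product end of the path. The blind forecast of 1.95 Å for N7-O6 at the transition state proved 0.15 Å too long, which counts as a hit. The ring bond from the transferred oxygen to carbon goes from O6-C1 measuring 1.38 Å at the reactant end of the path to O6-C1 measuring 1.44 Å at the transition state. The forecast of 1.48 Å for O6-C1 proved 0.04 Å too long, which counts as a hit. In the same ring, the oxygen-oxygen bond has O6-O5 measuring 1.50 Å at the reactant end of the path and then O6-O5 measuring 1.93 Å at the transition state.

How far has each bond come? The saddle point carries a bond order of 0.49 for N7-O6, a bond order of 0.45 for O6-O5 and a bond order of 0.84 for O6-C1. The carbon-oxygen bond of the coming ketone shows a bond order of 1.14 for O5-C1. In terms of progress, O6-O5 has made 53% of its change in bond order, N7-O6 has made 38% of its change in bond order and O6-C1 has made 11% of its change in bond order. Along the path O6-C1 lags behind O6-O5. The three forming and breaking bonds have made 34% of their change in bond order on average at the transition state. The blind forecast that the transition state would be early holds: the saddle point is early.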